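`C/[C:3](=[CH:4]/[C:6](C(F)(F)F)=[O:8])[O:7][C:9](=O)C1CC1`

The forecaster thought of the cyclopropanecarbonyl group on O7 crossing the conjugated chain to reach O8. A sceptic begins with what the drawing settles. The reactant, `C/[C:3](=[CH:4]/[C:6](=[O:8])C(F)(F)F)[O:7][C:9](=O)C1CC1`, has a methyl group on C3, which carries O7. The trifluoromethyl group stands on C6, which carries O8 as a ketone oxygen, and C4 links C3 to C6. C9 is the carbonyl carbon of the cyclopropanecarbonyl group. In the product, `C[C:3](=[O:7])/[CH:4]=[C:6](\[O:8][C:9](=O)C1CC1)C(F)(F)F`, C9 is attached to O8, and O7 is the ketone oxygen on C3. So O8-C9 forms and O7-C9 breaks. C6-C4 rises to a double bond, and C3-O7 rises to a double bond. O8-C6 drops to a single bond, and C4-C3 drops to a single bond.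

The drawing gives the two ends and leaves the passage between them open. The forecaster pictured a single transition state with C9 bonded loosely to both oxygens. The forecaster reasoned that the cyclic geometry would force the two partial bonds to be similar. It argued that the gas phase would offer no solvent to stabilise charge separation at C9. The trifluoromethyl group should make O8 a weaker nucleophile toward C9 and should raise the barrier somewhat. The forecaster expected the step to run downhill, and that should leave the forming bond somewhat longer than the breaking one. It concluded that the transition state would be central.

The step drawn here, read from left to right, is a 1,5-shift of an acyl group between the two oxygens of an enol ester of a 1,3-dicarbonyl compound.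

Three things have to be known: the geometry of the saddle point, the bonding it keeps and the height of the climb. Is there a true saddle point on a single path? The optimised structure has a single imaginary frequency of 371i cm-1. The path runs in one stage.

Now the bond that has to go. The starting structure has O7-C9 measuring 1.39 Å at the reactant end of the path. The saddle point has O7-C9 measuring 1.79 Å at the transition state. The forecast of 1.95 Å for O7-C9 is 0.16 Å longer than the calculated value.

What of the bond that has to appear? The same structure shows O8-C9 measuring 1.78 Å. The forecast of 2.05 Å for O8-C9 is 0.27 Å longer than the calculated value. Its destination is O8-C9 measuring 1.40 Å at the product end of the path. O8-C9 at the transition state, 1.78 Å, and O7-C9, 1.79 Å, are about the same.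

A distance says nothing directly about bonding, so a second measure is needed. Here by bond order is meant the Wiberg bond order in the IAO basis, by charge the IAO charge, at B3LYP-D3(BJ)/def2-SVP. Across the two partial links the calculation has an O8-C9 bond order of 0.43 at the transition state and an O7-C9 bond order of 0.43. The chain between the oxygens has a C6-C4 bond order of 1.41 and a C4-C3 bond order of 1.29. Its two carbon-oxygen links stand at a C3-O7 bond order of 1.45 and an O8-C6 bond order of 1.41.

Where does charge sit along the way? The calculation places -0.32 e on O7 at the reactant end of the path and -0.38 e on O7 at the transition state. For the other oxygen it has -0.39 e on O8 at the reactant end of the path and -0.38 e on O8 at the transition state. The migrating carbon carries 0.53 e on C9 at the reactant end of the path and 0.54 e on C9 at the transition state.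

Which motion carries the molecule across the saddle point? Of the stretching of the two forming and breaking bonds in the imaginary mode, O8-C9 makes up 49%, and of the stretching of the two forming and breaking bonds in the imaginary mode, O7-C9 makes up 51%.

How far along the path does the saddle point stand? O8-C9 has covered 45% of the way to its product bond order at the transition state, and O7-C9 has covered 56% of the way to its product bond order. The two forming and breaking bonds have made 50% of their change in bond order on average. The blind forecast that the transition state would be central holds: the transition state is central.

The energies remain to be asked about. What follows is electronic energy at ωB97M-V/def2-TZVP on geometries from B3LYP-D3(BJ)/def2-SVP in the gas phase wherever nothing else is named, with each barrier counted from the minimum at the reactant end of the path. Where does the path end relative to where it began? The calculation returns a 0.0 kcal/mol reaction energy in electronic energy between the minima at the two ends of the path at ωB97M-V/def2-TZVP//B3LYP-D3(BJ)/def2-SVP in the gas phase.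

How high is the climb, and how much does the answer depend on the functional? With the saddle point and the minima on both sides kept as optimised at B3LYP-D3(BJ)/def2-SVP, the barrier in electronic energy above the minimum at the reactant end of the path in the gas phase comes to 14.7 kcal/mol at B3LYP-D3(BJ)/def2-SVP, 19.3 kcal/mol at M06-2X/6-31G(d), 15.0 kcal/mol at PBE0-D3(BJ)/def2-SVP, 17.3 kcal/mol at ωB97X-D/6-311+G(d,p) and 16.9 kcal/mol at ωB97M-V/def2-TZVP. The blind forecast of 28.0 kcal/mol for the barrier in electronic energy above the minimum at the reactant end of the path at ωB97M-V/def2-TZVP//B3LYP-D3(BJ)/def2-SVP in the gas phase lies 11.1 kcal/mol over the calculated value.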